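The two aryl groups are the place to begin, a fluorophenyl ring held on boron and an indazole held on palladium, as the step shows: `[Pd+:4]([c:3]1c2ccc(N/C(C)=C3/C(=O)OC(=CC3=O)C)cc2n(Cc2ccc(cc2)C)n1)(<-[P:5](C)(C)C)<-[OH:6][B-:2](O)([c:1]1ccc(F)cc1)O>>[Pd:4](<-[OH:6][B:2](O)O)(<-[P:5](C)(C)C)([c:3]1c2ccc(N/C(C)=C3\C(C=C(C)OC3=O)=O)cc2n(Cc2ccc(cc2)C)n1)[c:1]1ccc(F)cc1`

In the drawing of the start, Pd4 holds the indazole through C3, and B2 holds the fluorophenyl ring through C1. B2 also carries three hydroxy groups, and one of their oxygens, O6, gives both of its electrons to Pd4, tying the metal to boron through that oxygen. Pd4 carries trimethylphosphine through P5.

You asked which group moves. C1 leaves B2 for Pd4. What happens here is a transmetalation from boron to palladium. The indazole carries a methylbenzyl group on nitrogen and, on its benzene ring, an amino link to a six-membered ring containing oxygen; the bond changes all lie at the metal end. Both geometries and energies stem from OrbMol v2 (a neural network potential).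

The drawing leaves several things open. Does C1 have any contact with the metal before the move begins? C1 already touches Pd4 at the start, though the drawing shows no bond between the two.

How far has the transfer run at the saddle point? At the top of the barrier Pd4-C1 stands at 2.15 Å; it is 2.35 Å in the starting form and 2.05 Å in the final form. C1-B2 runs from 1.65 Å in the starting form to 2.04 Å at the top of the barrier. The angle Pd4-C1-B2 is 84° in the starting form and 77° at the top of the barrier.

What happens to boron as it gives up its aryl group? In the starting form B2-O6 is 1.56 Å, at the top of the barrier 1.48 Å, in the final form 1.40 Å. In the starting form the total of the angles between the oxygens at B2 is 329°, at the top of the barrier 344°, in the final form 360°.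

And what of two of the bonds at palladium that hold on throughout? In the starting form Pd4-O6 is 2.12 Å, at the top of the barrier 2.14 Å. Pd4-C3 stands at 1.97 Å at the top of the barrier, against 1.97 Å in the starting form and 1.96 Å in the final form.

Which atoms face each other across the metal during the transfer? At the top of the barrier C1 stands opposite P5, and O6 opposite C3. The potential approximates ωB97M-V in def2-TZVPD.

That leaves the energies: how far up is the saddle point, and where does the step land? Barriers count from the starting form, in gas-phase electronic energy. The transfer takes a climb of 11.1 kcal/mol to the saddle point. One starting conformer underlies the barrier.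

In the final form Pd4 holds both aryl groups, through C1 and C3, and O6 stays on the metal as part of a neutral boron compound with three oxygens on B2. The end lies 4.9 kcal/mol below the start, which leaves 16.0 kcal/mol for the reverse step. Just this one step of the cycle was computed.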